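`CCC[C@H:6]1[CH2:1][C:2](C(F)(F)F)=[N:3]1`

The four-membered ring of the reactant contains C1, C2, N3 and C6. C2 carries the trifluoromethyl group and is joined to N3 by the double bond of the ring. C6, the other neighbour of N3, carries a propyl chain and one hydrogen and is a stereocentre. C1 is a ring methylene between C2 and C6. The step as drawn is `CCC[C@H:6]1[CH2:1][C:2](C(F)(F)F)=[N:3]1>>CCC/[CH:6]=[N:3]/[C:2](C(F)(F)F)=[CH2:1]`. As drawn, from left to right, this step is a four-electron ring opening of a 1-azetine. One bond is drawn as breaking: C1-C6, the ring bond between the methylene carbon and the carbon with the propyl chain. The three other ring bonds stay in place and change their drawn order: C1-C2 rises to a double bond, N3-C6 rises to a double bond, and C2-N3 drops to a single bond. The product is an open chain in which N3 links C2 and C6. The trifluoromethyl group now stands on an alkene carbon whose other end is the methylene C1, the propyl chain stands on the imine carbon C6, and the stereocentre is gone.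

Breaking one ring bond and moving the drawn double bond along the chain leaves several questions open. How high is the saddle point above the reactant? How far does that figure depend on the level of theory applied to the same structures? What does a continuum medium do to it? And where does the path end, counted from the reactant?

What follows is electronic energy at ωB97M-V/def2-TZVP on geometries from B3LYP-D3(BJ)/def2-SVP in the gas phase wherever nothing else is named, with each barrier counted from the reactant at its lowest located minimum. On that footing, the ring opening faces a 35.1 kcal/mol barrier in electronic energy above the reactant at its lowest located minimum at ωB97M-V/def2-TZVP//B3LYP-D3(BJ)/def2-SVP in the gas phase.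

The same structures can carry energies from other functionals and basis sets. On the geometries optimised at B3LYP-D3(BJ)/def2-SVP, the saddle point's and those of the minima on both sides, the barrier in electronic energy above the reactant at its lowest located minimum in the gas phase comes to 32.0 kcal/mol at B3LYP-D3(BJ)/def2-SVP, 32.5 kcal/mol at B3LYP-D3(BJ)/6-31G(d), 35.1 kcal/mol at PBE0-D3(BJ)/def2-SVP, 34.1 kcal/mol at PBE0-D3(BJ)/def2-TZVP and 35.1 kcal/mol at ωB97M-V/def2-TZVP. The level of the geometries then serves as the reference for each comparison. For a change of basis set alone, set against B3LYP-D3(BJ)/def2-SVP, B3LYP-D3(BJ)/6-31G(d)//B3LYP-D3(BJ)/def2-SVP moves the barrier, counted from the reactant at its lowest located minimum, by 0.5 kcal/mol, which counts as about the same, both in electronic energy in the gas phase. For a change of functional alone, set against B3LYP-D3(BJ)/def2-SVP, PBE0-D3(BJ)/def2-SVP//B3LYP-D3(BJ)/def2-SVP raises the barrier, counted from the reactant at its lowest located minimum, by 3.1 kcal/mol, both in electronic energy in the gas phase. For a change of both, set against B3LYP-D3(BJ)/def2-SVP, PBE0-D3(BJ)/def2-TZVP//B3LYP-D3(BJ)/def2-SVP raises the barrier, counted from the reactant at its lowest located minimum, by 2.1 kcal/mol, both in electronic energy in the gas phase.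

The continuum media enter last, two models for each of two solvents. Going from the gas phase to a conductor-like polarizable continuum model of acetonitrile at B3LYP-D3(BJ)/def2-SVP, in electronic energy, moves the barrier, counted from the reactant at its lowest located minimum, by 0.0 kcal/mol, which counts as about the same, and going from the gas phase to the SMD (solvation model based on density) continuum model of acetonitrile at B3LYP-D3(BJ)/def2-SVP, in electronic energy, moves the barrier, counted from the reactant at its lowest located minimum, by 0.6 kcal/mol, which counts as about the same. The second solvent receives the same pair of models. Going from the gas phase to a conductor-like polarizable continuum model of toluene at B3LYP-D3(BJ)/def2-SVP, in electronic energy, moves the barrier, counted from the reactant at its lowest located minimum, by 0.0 kcal/mol, which counts as about the same, and going from the gas phase to the SMD (solvation model based on density) continuum model of toluene at B3LYP-D3(BJ)/def2-SVP, in electronic energy, moves the barrier, counted from the reactant at its lowest located minimum, by 0.6 kcal/mol, which counts as about the same.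

That leaves the end of the path. The calculation returns a reaction energy in electronic energy between the minima at the two ends of the path at B3LYP-D3(BJ)/def2-SVP in the gas phase that comes to -10.2 kcal/mol. The step shows a reaction energy in electronic energy between the minima at the two ends of the path at ωB97M-V/def2-TZVP//B3LYP-D3(BJ)/def2-SVP in the gas phase that comes to -6.5 kcal/mol.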